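The diene `Br[c:3]1[cH:1][cH:8]o[cH:6]1` has bromine on C3, one of its two inner carbons. Its outer carbons, C6 and C8, flank the ring oxygen; C6 stands next to the brominated C3, and C8 stands next to C1, which bears hydrogen. The dienophile `O=C1C=CC(=O)[CH:4]=[C:5]1Cl` is a ring of six atoms with two carbonyl groups and two carbon-carbon double bonds. In this numbering C5 bears chlorine and C4 bears hydrogen, and each is joined to a carbonyl carbon. The other double bond, labelled in `O=C1C=C(Cl)C(=O)[CH:10]=[CH:9]1`, joins C9 and C10, which both bear hydrogen and are each joined to a carbonyl carbon.

Either double bond can add across C6 and C8, and two bonds form on every path. On C9-C10, path 1 and path 2 form C8-C9 and C6-C10, while path 3 and path 4 form C8-C10 and C6-C9. On C4-C5, path 5 and path 6 form C8-C5 and C6-C4, while path 7 and path 8 form C8-C4 and C6-C5. Path 1, path 3, path 5 and path 7 are endo; path 2, path 4, path 6 and path 8 are exo. In each case C1-C3 rises to a double bond, and C8-C1, C3-C6 and the dienophile's reacting double bond (C9-C10 or C4-C5) each drop to a single bond.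

From the structures alone, the choice of double bond should matter most. The forecaster reasoned that chlorine would encumber the forming bond at C5 and would leave C4-C5 somewhat less electron-poor. The forecaster expected that the four paths through C9-C10 would all lie below the four through C4-C5. The forecaster reasoned that C9 would be the more electrophilic carbon and that C6 would carry the larger frontier coefficient. A slight edge would then go to C6 meeting C9, and endo would sit below exo in each pair. The forecaster reasoned that C6 on the chlorine-bearing C5 would be worst and that C6 on C4 would be better.

Unless something else is named, an energy here is an electronic energy at ωB97M-V/def2-TZVP on geometries from B3LYP-D3(BJ)/def2-SVP in the gas phase and a barrier is counted from the separated molecules. The blind forecast that the barriers would rise in the order path 3, path 1, path 4, path 2, path 5, path 6, path 7 and path 8 holds as far as the calculation tells them apart: in rising order of the barrier in electronic energy above the separated molecules at ωB97M-V/def2-TZVP//B3LYP-D3(BJ)/def2-SVP in the gas phase: path 3, 12.8 kcal/mol, and path 1, 12.9 kcal/mol, about the same; path 2, 14.1 kcal/mol, and path 4, 14.2 kcal/mol, about the same; path 7, 15.9 kcal/mol, and path 5, 16.1 kcal/mol, and path 6, 16.8 kcal/mol, about the same; path 8, 17.9 kcal/mol. The eight barriers span a range of 5.1 kcal/mol between the lowest and the highest value of the barrier in electronic energy above the separated molecules at ωB97M-V/def2-TZVP//B3LYP-D3(BJ)/def2-SVP in the gas phase in the series. On the two endo paths through C9-C10, the barrier in electronic energy above the separated molecules at ωB97M-V/def2-TZVP//B3LYP-D3(BJ)/def2-SVP in the gas phase of path 3 and that of path 1 lie 0.1 kcal/mol apart, which counts as about the same, and path 3 and path 1 lie too close to name a winner.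

How far have the new bonds come at the saddle points? In all of them the reacting atoms form a ring of six atoms. The charges are IAO charges and the bond orders are of Wiberg's kind, in the IAO basis, at B3LYP-D3(BJ)/def2-SVP. The transition state is central in all eight paths. Path 1 shows C8-C9 at 2.06 Å and C6-C10 at 2.09 Å at the transition state of path 1, and C8-C9 and C6-C10 are about equally far along at the transition state of path 1. For its exo counterpart, C6-C10 at the transition state of path 2, 2.06 Å, is shorter than C8-C9, 2.11 Å, and C6-C10 and C8-C9 are about equally far along at the transition state of path 2. Path 3 brings the other pairing: C8-C10 at the transition state of path 3, 2.10 Å, is longer than C6-C9, 2.05 Å, and at the transition state of path 3, C6-C9 and C8-C10 are about equally far along. The exo path with those bonds is path 4, where C8-C10 at the transition state of path 4, 2.21 Å, is longer than C6-C9, 1.99 Å.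

Now the chlorinated bond. With C6 meeting C4, C8-C5 at the transition state of path 5, 2.18 Å, is longer than C6-C4, 1.98 Å. On the exo path of this pairing, C8-C5 at the transition state of path 6, 2.42 Å, is longer than C6-C4, 1.85 Å, and at the transition state of path 6, C8-C5 is less advanced than C6-C4. With C6 meeting C5, C6-C5 at the transition state of path 7, 2.18 Å, is longer than C8-C4, 1.98 Å. The exo path of this pairing has C6-C5 at the transition state of path 8, 2.36 Å, is longer than C8-C4, 1.89 Å, and at the transition state of path 8, C6-C5 is less advanced than C8-C4.

The dienophile carbons can be compared as well. Path 1 shows a charge of -0.20 e on C9 at the transition state of path 1 and a charge of -0.20 e on C10. Path 8 shows a charge of -0.18 e on C4 at the transition state of path 8 and a charge of -0.10 e on C5.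

Now the products. For the endo adduct formed through C6-C9, the calculation gives a reaction energy on path 3 of -14.6 kcal/mol in electronic energy between the separate, relaxed molecules of the two sides at ωB97M-V/def2-TZVP//B3LYP-D3(BJ)/def2-SVP in the gas phase. The endo adduct formed through C6-C5 comes to a reaction energy on path 7 of -12.0 kcal/mol in electronic energy between the separate, relaxed molecules of the two sides at ωB97M-V/def2-TZVP//B3LYP-D3(BJ)/def2-SVP in the gas phase. Does the reaction energy go along with the barrier here?

Among the eight paths, in every pair that differs in both, the lower barrier in electronic energy above the separated molecules at ωB97M-V/def2-TZVP//B3LYP-D3(BJ)/def2-SVP in the gas phase goes with the lower reaction energy between the separate, relaxed molecules of the two sides; in seven further pairs the barrier differs though the reaction energy does not.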